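The molecule is `c1ccc(c(c1)N1CCN(CC1)[CH2:10][c:2]1cc[cH:3][n:6]1-[c:5]1[c:8](ccc[cH:7]1)-[c:9]1cccc[cH:4]1)OC`. From the methoxy group, the structure runs across a benzene ring to a piperazine, whose far nitrogen carries a methylene carbon bonded to C2 of a pyrrole. The pyrrole nitrogen, N6, bonds to C5 of a second benzene ring, and N6-C5 is the moving part. The step is a rotation around the bond that joins two aromatic rings, through the flat form. Next to the axis, C8 bears an aryl ring, C7 bears a hydrogen, C2 bears a methylene carbon and C3 bears a hydrogen. Going through the plane brings C2 past C7 and C3 past C8. The origin of both energies and geometries is a neural network potential named OrbMol v2.

The forecaster, working from the drawing alone, saw each bulky group paired with a hydrogen in this passage: the methylene on C2 faced H7, and H3 faced the phenyl on C8. The bulky groups never met each other, so this route looked like the easier planar passage, comparable to a biaryl with an ortho group on each ring passing in the anti sense, at a moderate cost. The pyrrole ring seemed to splay its neighbouring positions outward and open the gaps, while the phenyl could turn to present its face to H3 and the methylene could bend away. Little conjugation appeared to be gained in the flat form, though the forecaster allowed a small amount to offset the strain and assigned the remaining cost to simultaneous close contacts. For the start, the forecaster pictured strongly twisted rings falling just short of perpendicular, with the phenyl leaning over the pyrrole face and weak conjugation persisting.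

The potential mimics ωB97M-V in def2-TZVPD. The profile runs from the starting form over the top of the barrier to the final form. Values are gas-phase electronic energy, measured from the starting form. The calculation yields a barrier of 14.8 kcal/mol. The barrier rests on a single initial conformer. The forecast of 11.0 kcal/mol for the barrier was 3.8 kcal/mol too low. The step ends 1.0 kcal/mol above its start, and the profile gives 13.8 kcal/mol for the reverse step. The angle between the two ring planes moves from about 65° through 2° at the top of the barrier to about 65°. For the twist at the start the forecast came to 74°, about 9° too wide. The dihedral angle C2-N6-C5-C8 measures -178° at the top of the barrier. Where C2 passes C7, the nearest approach is H10···H7 at 1.94 Å. On the edge where C3 faces C8, the closest contact at the top of the barrier is H3···C9 at 2.17 Å. At the top of the barrier N6-C5 comes to 1.44 Å; it is 1.42 Å in the starting form and 1.43 Å in the final form. In the starting form the angle C2-N6-C5 is 126°, at the top of the barrier 129°, in the final form 126°. The group joined through C8-C9 turns as well. Only this passage was computed, not the one that brings C2 past C8.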